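In `Fc1ccc([C:8]#[CH:2])cc1.C[S:5][OH:3]>>C[S@:5](/[CH:2]=[CH:8]/c1ccc(F)cc1)=[O:3]`, the two alkyne carbons carry different groups: C8 bears a para-fluorophenyl ring, and C2, the terminal carbon, bears one hydrogen. The fluorine sits on the ring carbon opposite the one joined to C8. The partner is methanesulfenic acid, in which S5 carries a methyl group and a single bond to O3, and O3 carries the acidic hydrogen H3. The alkyne supplies two reacting atoms, C8 and C2, joined by a triple bond as drawn, and the acid supplies three, S5, O3 and H3. In one step, O3-H3 breaks and H3 passes to the aryl-bearing carbon as C8-H3 forms, and the sulfur attaches to the terminal carbon as C2-S5 forms. C8-C2 drops to a double bond. What is new in the product, a sulfoxide, is this: C2 now bears S5 and its original hydrogen, C8 bears the former H3 and the aryl ring, and O3 is bound to S5 alone, by a bond drawn double. S5 and the aryl ring stand trans across the new double bond, and S5 is drawn as a stereogenic centre.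

The numbers of 30 reactions of our own computing, each, as drawn, a syn addition of a sulfenic acid to an alkyne over five centres, giving the vinyl sulfoxide, stand together on a card (a summary in numbers, counted over reactions of one class) of this reaction's class; these reactions all pair a terminal alkyne with methanesulfenic acid or another sulfenic acid; the card takes, of each reaction, the path that forms the new stereogenic double bond in the (E) form; they have 6 to 12 non-hydrogen atoms in all. Measured from the separated molecules, every barrier here is an electronic energy at ωB97M-V/def2-TZVP//B3LYP-D3(BJ)/def2-SVP in the gas phase. Eight of ten barriers of the card lie between 10.9 kcal/mol and 16.9 kcal/mol; the median is 14.8 kcal/mol. Tried on its own members, each left out in turn, the median of the others misses the calculated barrier by 1.7 kcal/mol on the mean; 60% of these estimates lie within two kcal/mol. Without this reaction in the count the card's median, its estimate, is 14.9 kcal/mol. Computed for this reaction itself, the barrier is 14.7 kcal/mol. This barrier lies inside the span in which eight of ten of the card's barriers lie. The estimate is 0.2 kcal/mol too high; this miss is smaller than the card's mean error, 1.7 kcal/mol. At the saddle point, the card has C8-H3 between 1.43 Å and 1.56 Å in eight of ten reactions and estimates 1.46 Å; calculated: 1.48 Å; the card has C2-S5 between 2.31 Å and 2.37 Å in eight of ten reactions and estimates 2.34 Å; calculated: 2.33 Å; the card has O3-H3 between 1.10 Å and 1.17 Å in eight of ten reactions and estimates 1.16 Å; calculated: 1.14 Å.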